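In `C[CH2:9][CH2:3][OH:1].CC(C)[CH:2]=[O:7]>>[O:1]=[CH2:3].CC(C)[CH:2]([OH:7])[CH2:9]C`, C2-C9 forms, O7-H1 forms, C3-C9 breaks and O1-H1 breaks. Sorted by what happens to the bonds, this step stands with steps that start from two molecules, from a public data set, recomputed alike, in which likewise a carbon-carbon bond forms, a hydrogen-oxygen bond forms, a carbon-carbon bond breaks, a hydrogen-oxygen bond breaks, a carbon-oxygen single bond becomes a double bond and a carbon-oxygen double bond becomes a single bond. The sorting looks at the changing bonds and at which of them share an atom, at nothing beyond in the molecules; the members hold up to 10 non-hydrogen atoms.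

One molecule is propanol, a primary alcohol with a straight three-carbon chain. O1 is its hydroxyl oxygen and carries H1. C3 is the methylene carbon bonded to O1, and C9 is the methylene carbon next to it, which bears the terminal methyl group. The other molecule is isobutyraldehyde: C2 is the aldehyde carbon, doubly bonded to O7, and it bears one hydrogen and an isopropyl group. H1 passes from O1 to O7. The ethyl unit of the alcohol, C9 with its methyl group, passes from C3 to C2. C3-O1 rises to a double bond, and C2-O7 drops to a single bond. At the saddle point the reacting atoms form a ring of six atoms. The products are formaldehyde, made up of C3 and O1 with two hydrogens, and a secondary alcohol, whose C2 now bears a hydroxyl group and an ethyl group beside its hydrogen and isopropyl group.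

On geometries from B3LYP-D3(BJ)/def2-SVP throughout: electronic energies in the gas phase, with barriers from the separated molecules. From B3LYP/def2-SVP to B3LYP-D3(BJ)/def2-SVP this step's barrier goes from 69.6 kcal/mol to 61.6 kcal/mol: by -8.0 kcal/mol. Over 119 steps of the class, computed alike, that change has a median of -6.4 kcal/mol; its middle eight tenths run from -8.1 kcal/mol to -5.0 kcal/mol: this step lies inside that span. The barrier at B3LYP-D3(BJ)/def2-SVP of a next step computed alike is estimated by its barrier at B3LYP/def2-SVP with the class's median added, give or take 1.7 kcal/mol: in the class itself that held for eight of ten or more of the steps. Left as it stands, this step's 69.6 kcal/mol at B3LYP/def2-SVP lies 8.0 kcal/mol from its barrier at B3LYP-D3(BJ)/def2-SVP; with the median added the sum reads 63.2 kcal/mol and misses by 1.6 kcal/mol: within the allowance. This step belongs to the 119 steps counted.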